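Two bonds have to be made in `C1CC1[N+:5](=[CH2:9])[O-:3].COB(OC)[C:7]#[CH:1]>>COB(OC)[C:7]1=[CH:1][O:3][N:5](C2CC2)[CH2:9]1`: C9-C7 and O3-C1. Nothing is broken outright. C9-N5 drops to a single bond, and C7-C1, a triple bond on the left, stands as a double bond in the ring on the right.

I read the left side as I read any pair of starting materials. One partner has a methylene end at C9, double-bonded to N5. N5 holds a formal plus charge and the cyclopropyl group, and O3, attached to N5, holds the formal minus charge. The other partner is a terminal alkyne: C1 carries the hydrogen, and C7 carries the boron with its two methoxy groups. On the right, C9 is joined to C7 and O3 is joined to C1, which gives a five-membered ring of C7, C1, O3, N5 and C9. The boron group stays on C7 and the cyclopropyl group stays on N5.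

As drawn, from left to right, this step is a 1,3-dipolar cycloaddition of a nitrone to an alkyne.

The drawing tells me which atoms join, but it puts no price on getting there. The saddle point and the minima on both sides were optimised at B3LYP-D3(BJ)/def2-SVP, and each other level here is a single point on those geometries. At the saddle point the reacting atoms form a ring of five atoms. How high is the barrier at the level of the geometry? What do the two single-point levels give for it? What does each level give for the reaction energy? And how far does each single point stand from the geometry's own level?

What follows is electronic energy at B3LYP-D3(BJ)/def2-SVP in the gas phase, with each barrier counted from the separated molecules, wherever nothing else is named. For this pair of molecules, the calculation finds a 6.6 kcal/mol barrier above the separated molecules, in electronic energy at B3LYP-D3(BJ)/def2-SVP in the gas phase. The single point that keeps the basis set of the geometry gives an 8.5 kcal/mol barrier above the separated molecules, in electronic energy at ωB97X-D/def2-SVP//B3LYP-D3(BJ)/def2-SVP in the gas phase. The other single point, with a different basis set as well, comes to a 10.7 kcal/mol barrier above the separated molecules, in electronic energy at ωB97M-V/def2-TZVP//B3LYP-D3(BJ)/def2-SVP in the gas phase.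

Now the energy between the two sides of the equation, with the levels in the same order. The step carries a reaction energy that comes to -48.5 kcal/mol between the separate, relaxed molecules of the two sides, in electronic energy at B3LYP-D3(BJ)/def2-SVP in the gas phase. The single point with the same basis set gives a reaction energy that comes to -53.9 kcal/mol between the separate, relaxed molecules of the two sides, in electronic energy at ωB97X-D/def2-SVP//B3LYP-D3(BJ)/def2-SVP in the gas phase. The other single point gives a reaction energy that comes to -48.9 kcal/mol between the separate, relaxed molecules of the two sides, in electronic energy at ωB97M-V/def2-TZVP//B3LYP-D3(BJ)/def2-SVP in the gas phase.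

Last come the differences in the barrier, each set against the geometry's own level. Going from B3LYP-D3(BJ)/def2-SVP to ωB97X-D/def2-SVP//B3LYP-D3(BJ)/def2-SVP, in electronic energy in the gas phase, raises the barrier, counted from the separated molecules, by 1.9 kcal/mol. For the other single point, going from B3LYP-D3(BJ)/def2-SVP to ωB97M-V/def2-TZVP//B3LYP-D3(BJ)/def2-SVP, in electronic energy in the gas phase, raises the barrier, counted from the separated molecules, by 4.1 kcal/mol.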